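Bonds to track, by label, in `COC(=O)[C:8]([C:7](C1CCCC1)=[CH2:2])=[N+:5]=[N-:9]>>COC(=O)[C:8]1=[C:7](C2CCCC2)[CH2:2][N:9]=[N:5]1`: C2-N9, C2-C7 and C7-C8. The step drawn here, read from left to right, is a 1,5-electrocyclisation of a vinyldiazo compound to a 3H-pyrazole.

On the left sits an open-chain methyl ester: C8 carries the ester group, the diazo unit and C7, and C7 carries a cyclopentyl group and the methylene end C2. In the diazo unit, C8 is double-bonded to N5 and N5 to the terminal N9, with a formal plus on N5 and a formal minus on N9. On the right is the cyclic product, drawn with no formal charges. C2-N9 forms, and this new bond joins the two ends of the chain. C2-C7 drops to a single bond. C7-C8 rises to a double bond. The carbon-nitrogen double bond at the diazo carbon is drawn single in the product. No pair of bonded atoms comes apart. The new ring has five atoms. In it, C2 is a ring methylene, and the nitrogen pair N5 and N9 stands between C2 and C8.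

Electronic energies in the gas phase are used throughout; the geometries come from B3LYP-D3(BJ)/def2-SVP and stay the same at both levels; a reaction energy is the difference between the reactant and the product, each at its lowest located minimum. At B3LYP-D3(BJ)/def2-SVP this step's reaction energy is -5.2 kcal/mol; at ωB97M-V/def2-TZVP it is -12.1 kcal/mol; that is a shift of -6.9 kcal/mol. Among the 97 steps counted for this class, the median shift is -6.7 kcal/mol and eight of ten fall between -7.8 kcal/mol and -5.7 kcal/mol; among those counted, this step lies inside that span. With a further step of this class in hand, its reaction energy at B3LYP-D3(BJ)/def2-SVP less 6.7 kcal/mol stands for the one at ωB97M-V/def2-TZVP, give or take 1.1 kcal/mol, as far as that span reaches from the median; what the margin covers is the shift's spread among the counted steps, not the error of either level. For this step the rule yields -5.2 kcal/mol less 6.7 kcal/mol, that is -11.9 kcal/mol, against -12.1 kcal/mol at ωB97M-V/def2-TZVP, a gap of 0.2 kcal/mol, inside the margin.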